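`O[C@H:2]1[C@H]2C[O:7][C@H:3]21>>O[CH2:2][C@H]1C[O+:7]=[C-:3]1` is the first reaction and `C/[N:4]=[C:11](\O)C[O:8][CH:5]=O>>C[N:4]([CH:5]=O)[C@@:11]1(O)C[O:8]1` is the second reaction. Which of the two has the higher barrier in electronic energy, the hydrogen shift that opens the carbon ring of a bicyclic alcohol or the formyl transfer from oxygen to nitrogen that closes an epoxide, and how far apart do the two stand in free energy?

The first reaction starts from `O[C@H:2]1[C@H]2C[O:7][C@H:3]21`, a bicyclic alcohol. A three-membered ring of carbon atoms and a four-membered ring with one oxygen atom share one carbon-carbon bond. C2 is the carbon that belongs to the carbon ring alone; it bears the hydroxyl group and one hydrogen atom. C3 is one of the two carbons common to both rings: it is bonded to C2, to the ring oxygen O7, to the other shared carbon and to the hydrogen H3. The other shared carbon carries a hydrogen atom and leads through a methylene group back to O7. Counted off the drawing, the molecule has six bonds to hydrogen: one on the hydroxyl oxygen, one on C2, one on the unlabelled shared carbon, two in the methylene group, and the bond of H3 to C3.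

Two bonds break and one forms. C2-C3 breaks, which opens the carbon ring. C3-H3 breaks and C2-H3 forms: the hydrogen moves from one end of the opened carbon-carbon bond to the other. O7-C3 rises to a double bond in the drawing, with a positive formal charge on O7 and a negative one on C3. The product `O[CH2:2][C@H]1C[O+:7]=[C-:3]1` keeps the ring that holds the oxygen atom. C2 now stands outside that ring as the carbon of a hydroxymethyl group, and C3 is left with two neighbours, O7 and the former shared carbon, and with no hydrogen atom of its own. The two formal charges sit on adjacent atoms, and the molecule as a whole is neutral. At the saddle point three of the four named atoms, C2, C3 and H3, form a ring; O7 stands outside it.

The second reaction starts from `C/[N:4]=[C:11](\O)C[O:8][CH:5]=O`, an open chain. N4 carries a methyl group and is doubly bonded to C11; C11 bears a hydroxyl group and a methylene group. The methylene carbon is bonded to O8, and O8 to the formyl carbon C5. One end of the chain is thus an imidic acid with a methyl group on nitrogen, the other a formate ester. Seven bonds to hydrogen can be counted: three in the methyl group, one on the hydroxyl oxygen, two in the methylene group and one on C5.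

Two bonds form and one breaks. C5-O8 breaks and C5-N4 forms: the formyl group passes from the ester oxygen to the nitrogen. C11-O8 forms, and with the methylene carbon between the two atoms a ring closes. C11-N4 drops to a single bond. The product `C[N:4]([CH:5]=O)[C@@:11]1(O)C[O:8]1` is a formamide whose nitrogen N4 bears the methyl group, the formyl group and C11. The new ring is an epoxide, three-membered, made of two carbons and one oxygen. C11 keeps its hydroxyl group, and all seven bonds to hydrogen stand in the product as they stood in the reactant. At the saddle point the four named atoms, N4, C5, O8 and C11, form a ring of four atoms.

Read side by side, the drawings have some things in common. Each change stays within one molecule, each molecule bears one hydroxyl group that is drawn the same on both sides, and in each a labelled oxygen atom takes part. They part in much else. One opens a three-membered ring, the other closes one. One moves a hydrogen atom between two carbons, the other moves a formyl group from oxygen to nitrogen. One ends in a species drawn with formal charges and a carbon with two neighbours, the other in a product drawn without charges. Nitrogen is present in the open chain alone. As to the part of hydrogen and the count of molecules, in the first reaction a hydrogen is among the atoms whose bonds form or break, in the second reaction none is; both start from one molecule and end as one.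

All barriers here stand at ωB97M-V/def2-TZVP on geometries from B3LYP-D3(BJ)/def2-SVP in the gas phase; each barrier is counted from the minimum at the reactant end of the path. A frequency calculation at B3LYP-D3(BJ)/def2-SVP gives the zero-point and thermal terms; the temperature is 298.15 K. The first reaction's barrier in kcal/mol: electronic energy 55.7; with zero-point energy 52.2; enthalpy 52.3; free energy (harmonic, 1 atm) 52.2; free energy (low modes after Grimme, 1 M) 52.2. From electronic energy to free energy, the second reaction's barrier in kcal/mol reads 53.2 (electronic energy), 52.3 (zero-point energy added), 51.6 (enthalpy), 53.9 (free energy, harmonic, 1 atm), 53.2 (free energy, low modes after Grimme, 1 M). Moving the standard state from 1 atm to 1 M leaves both free-energy barriers as they are: in each reaction one species goes in and one saddle point comes out. What is left of the last step once the standard state is set aside, 0.0 in the first reaction and -0.7 kcal/mol in the second, is the low modes' treatment after Grimme.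

Between the hydrogen shift that opens the carbon ring and the formyl transfer that closes the epoxide, the first reaction's barrier is the higher by 2.5 kcal/mol in electronic energy; in free energy (low modes after Grimme, 1 M) no more than 1.0 kcal/mol lies between the two. H3 travels from the carbon C3 to the carbon C2 within one molecule, and the first reaction's zero-point step, -3.5 kcal/mol, lies between the first and the last tenth of the 830 reactions from one molecule, where a hydrogen goes from carbon to carbon: median -3.7, first and last tenth -5.2 and -2.7 kcal/mol. The reacting atoms of the formyl transfer, N4, C5, O8 and C11, form a ring of four atoms: -0.9 kcal/mol is the second reaction's zero-point step; the 2,894 reactions from one molecule with no hydrogen among the atoms whose bonds form or break, whose changing bonds close a ring of four, have a median of -1.9, with the first tenth at -3.3 and the last at -0.8 kcal/mol: it lies between the two tenths. For the hydrogen shift and the formyl transfer side by side, with zero-point energy the first reaction's barrier changes by -3.5 and the second reaction's by -0.9 kcal/mol: the lower step, by 2.6 kcal/mol, is the first reaction's. Counted off the drawings, the bicyclic alcohol has six bonds to hydrogen and the open chain seven: the first reaction has six modes above 2,500 cm-1 in the reactant and five at the saddle point; the second has seven and seven; in both the first count equals the number of bonds to hydrogen atoms; the first reaction has one such mode fewer at its saddle point and one bond to hydrogen that breaks, C3-H3; the second reaction has none fewer and none that breaks. In the calculation, with the bonds to hydrogen taken apart from the rest of each molecule, the modes above 2,500 cm-1 move the first reaction's barrier by -4.6 and the second's by -0.3 kcal/mol: the first reaction's part is the lower by 4.3 kcal/mol; all other modes together move the first's by +1.1 and the second's by -0.6 kcal/mol. A hydrogen shift beside a formyl transfer is the pair at hand, and the zero-point step is the lower where a hydrogen is among the atoms whose bonds form or break, as in 79 of 100 pairs of this kind. The modes above 2,500 cm-1 are the stretches of the bonds to hydrogen; in the first reaction the hydrogen whose bond breaks has no such stretch at the saddle point, and that stretch's zero-point energy comes off the barrier.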